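How high is the barrier of this step? The answer starts from the drawing: `[CuH:3]<-1<-2(<-[P](C)(c3c([P]2(C)C)cccc3)C)<-[CH:1](=[CH2:4]1)CC1C(=O)C[C@H](COC(=O)C[C@@H]2C(C)([C@@H]2/C=C/Br)C)C=1C>>[Cu:3]<-1(<-[P](C)(C)c2c([P]1(C)C)cccc2)[CH2:4][CH2:1]CC1C(=O)C[C@H](COC(C[C@@H]2C(C)(C)[C@@H]2/C=C/Br)=O)C=1C`. What happens here is an insertion of an alkene into a copper-hydrogen bond that leaves copper on the end carbon. What sits on the metal, and which atoms move? In the starting complex Cu3 holds bis(dimethylphosphino)benzene. Cu3 also holds the hydride H3 and, side-on, the alkene C1-C4. C4 is the end methylene carbon, and C1 bears one hydrogen of its own and a methylene link to a cyclopentenone ring. That ring carries a methyl group and, through an ester, a cyclopropane with a bromovinyl group. As the drawing has it, C1-H3 forms, and Cu3-H3 and Cu3-C1 break. A neural network potential named OrbMol v2 yielded both energies and geometries; the potential was trained to reproduce ωB97M-V/def2-TZVPD, and geometries and energies carry a correction from a small network, which learned at that level from related steps but from none that leave copper on the end carbon.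

The drawing leaves some matters open. Which way round does the hydrogen add across C1-C4? The direction of addition was set by the drawing and not found by the calculation, and the direction that puts Cu3 on C1 is not told here. Does another group of the molecule compete? No other reactive group of the molecule was tried. Which spin state applies? The complex was taken as a singlet at all three points.

Now the shape. How far has H3 travelled towards C1 at the saddle point? C1-H3 comes to 1.61 Å in the transition structure. Has Cu3 let go of H3 by then? At the start Cu3-H3 is 1.59 Å, at the transition state 1.60 Å. What happens to the contact between Cu3 and C1? At the start Cu3-C1 is 2.21 Å, at the transition state 2.11 Å. Does the alkene stretch? C1-C4 passes from 1.36 Å at the start to 1.43 Å at the transition state. Bond lengths at the end are not given, as too few were checked.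

Last come the energies. Counting starts at the starting minimum, with gas-phase electronic energy. The step has a 13.8 kcal/mol barrier. The barrier is that of a single starting conformer. Counted from the start, the final form is 13.1 kcal/mol lower, which gives an activation barrier of 26.9 kcal/mol for the way back. Electronic energies contain no zero-point energy, and a hydrogen moves in this step.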